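A: Start with the drawing, `C/[CH:7]=[N:3]\[NH:1][CH2:5][OH:4]`. C7 carries a methyl group and a hydrogen and is doubly bonded to N3. N3 is joined to N1, which bears a hydrogen. N1 is joined to the methylene carbon C5, and C5 holds the hydroxyl oxygen O4.

B: And on the other side?

A: The product is `C[C@@H:7](/[N:3]=[NH+:1]\[CH2-:5])[OH:4]`. There the hydroxyl group sits on C7, next to the methyl group. C5 is drawn as a methylene end with a negative formal charge, N1 with a positive one, and the double bond is drawn between the two nitrogen atoms.

B: So the oxygen changes its carbon. Which bonds does that touch?

A: C7-O4 forms and C5-O4 breaks. The reacting atoms O4, C5, N1, N3 and C7 make a ring of five atoms at the transition state.

B: What would somebody say who had only these drawings?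

A: The forecaster reasoned that the oxygen would keep partial bonding to both carbon atoms while it swings across the ring. It therefore expected the two bonds to change together, and it expected a single stage with no intermediate. The forecaster argued that a product with separated charges should lie high above the neutral reactant in a medium that offers no help. From that it inferred that the transition state would be late. The forecaster thought that making a carbanion and forcing the oxygen through a small ring should be expensive, so it expected a costly climb.

B: Then let us walk the path. What are the conventions?

A: For the energies, the level is B3LYP-D3(BJ)/def2-SVP in the gas phase and the energies are given in electronic energy, unless something else is named; a barrier is counted from the minimum at the reactant end of the path. For the bonding, the charges are IAO charges and the bond orders are of Wiberg's kind, in the IAO basis.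

B: Take a point on the reactant side of the stretch. Where does O4 stand between its two carbon atoms?

A: 27% into the stretch of the path in which the bonds change, the electronic energy at B3LYP-D3(BJ)/def2-SVP in the gas phase stands at 48.2 kcal/mol above the minimum at the reactant end of the path; C7-O4 is 2.02 Å long (bond order 0.20), C5-O4 is 1.66 Å long (0.77).

B: Next I want the top. How high is it?

A: The path passes over a barrier in electronic energy above the minimum at the reactant end of the path at B3LYP-D3(BJ)/def2-SVP in the gas phase that comes to 63.6 kcal/mol. A single-point energy on the same geometry yields a barrier in electronic energy above the minimum at the reactant end of the path at ωB97M-V/def2-TZVP//B3LYP-D3(BJ)/def2-SVP in the gas phase that comes to 62.1 kcal/mol.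

B: And the forecaster's number?

A: On the height, the blind forecast of 58.0 kcal/mol for the barrier in electronic energy above the minimum at the reactant end of the path at B3LYP-D3(BJ)/def2-SVP in the gas phase was 5.6 kcal/mol too low.

B: Where in the stretch does that top lie?

A: The transition state lies at 59% of the stretch of the path in which the bonds change. As to its position, the blind forecast that the transition state would be late does not hold: judged by how far the bond changes have come, the transition state is central.

B: What of the two oxygen bonds at that place?

A: C7-O4 and C5-O4 are about equally far along at the transition state. The sequence: the blind forecast that the two bonds would change together along the path is left without a verdict here.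

B: Now look at the product side, at the distance from O4 to the carbon it is leaving.

A: 95% into the stretch of the path in which the bonds change, the electronic energy at B3LYP-D3(BJ)/def2-SVP in the gas phase stands at 51.8 kcal/mol above the minimum at the reactant end of the path; C7-O4 is 1.46 Å long (bond order 0.90), C5-O4 is 2.27 Å long (0.11).

B: Is there any break in the course between the two ends?

A: The blind forecast that the path would run in one stage holds: the path has a single stage.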